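What do the two sides of this step look like, and what does the step come to once the sulfur ring has opened?

Start with the drawing: `CC(C)O[C@@H:8]1[C:6](C)=[CH:1][S:4]1>>CC(C)O/[CH:8]=[C:6](\C)[CH:1]=[S:4]`. On the left, C8 carries an isopropoxy group through its oxygen, along with one hydrogen, and it is a stereocentre. Next to it, C6 carries a methyl group, and C1 carries one hydrogen. As drawn, from left to right, this step is a four-electron ring opening of a 2H-thiete.

The reactant is a four-membered ring of one sulfur and three carbons, with one double bond in the ring. The product is an open chain with two double bonds: a thioaldehyde end joined to an enol ether. Of the ring bonds, S4-C8 breaks. No new bond joins two atoms that were apart on the left. S4-C1 rises to a double bond, C6-C8 rises to a double bond, and C1-C6 drops to a single bond. S4, a ring member on the left, is the terminal atom of the chain on the right. The stereocentre at C8 is gone on the right.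

Each reaction energy is the difference between the reactant and the product, each at its lowest located minimum: what the product side has, less what the reactant side has; the class is one in which one molecule becomes another; everything here is at B3LYP-D3(BJ)/def2-SVP in the gas phase, the geometries and harmonic frequencies too; each species counts as an ideal gas at 1 atm, 298.15 K. For this step the calculation gives a reaction energy of -15.8 kcal/mol in electronic energy and of -16.5 kcal/mol in free energy: its correction is -0.7 kcal/mol. -1.1 kcal/mol is the entropy term by itself: with the count of molecules unchanged, translation carries over and rotation nearly so; beside the entropy term stands +0.4 kcal/mol of zero-point energy and thermal enthalpy. Taking every class together, over 14,077 computed steps in which one molecule becomes another, none larger than 26 non-hydrogen atoms, 0.0 kcal/mol is the median correction, and from -1.7 kcal/mol to +2.8 kcal/mol lie four in five; so a step of no known class is estimated by its electronic reaction energy unchanged, with 2.8 kcal/mol as the margin. -0.9 kcal/mol is the median correction of 52 counted steps of this one class; four in five of them lie from -1.5 kcal/mol to -0.2 kcal/mol; the step told here stands inside that range. The reaction energy in free energy of a further step of this class is estimated by its electronic reaction energy less 0.9 kcal/mol, the margin being 0.7 kcal/mol (how far that range reaches from its median); what the margin covers is the correction's spread, not the error of a reaction energy. On this step the coarser rule adds nothing: -15.8 kcal/mol against -16.5 kcal/mol computed, 0.7 kcal/mol apart, inside the coarser rule's margin of 2.8 kcal/mol. With the class's median instead, -15.8 kcal/mol less 0.9 kcal/mol makes -16.7 kcal/mol, 0.2 kcal/mol away from the computed -16.5 kcal/mol, inside the class's margin of 0.7 kcal/mol; on this step the class's rule is the closer of the two.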